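Question: how does `C/C(C=C=N)=C/O` close to `[H]/N=C1\C=C(C)C1O`, where on the path does the transition state lie, and how high is the barrier?

Start from the structures as drawn, written with labels as `C/[C:7]([CH:5]=[C:9]=N)=[CH:8]/O>>[H]/N=[C:9]1\[CH:5]=[C:7](C)[CH:8]1O`. The reacting atoms form a chain. C8 is an alkene carbon that bears a hydroxyl group. Its neighbour C7 carries a methyl group. C5 carries one hydrogen and links C7 to C9. C9 is the middle atom of a cumulated unit and is doubly bonded to a terminal nitrogen. In the product the two chain ends are joined, so a ring of four carbons results, with the nitrogen left outside it as an imine on C9. One bond, C8-C9, forms. C7-C8 drops to a single bond. C7-C5 rises to a double bond. C5-C9 drops to a single bond. The reacting atoms at the transition state make a ring of four atoms.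

From the structures alone the forecaster reasoned that the double bonds merely shift along the chain while the single new bond is made, so the path should run smoothly with no intermediate. The forecaster argued that C9 would have to leave its linear arrangement and rehybridise, and that this should cost energy. It reasoned that the cumulated unit would be rich in energy and that the imine product would be conjugated with the ring double bond, so the closure should not demand a transition state lying toward either end. The forecaster thought that the hydroxyl group on C8 would help this carbon attack C9 (a mistake, since an enol's hydroxyl group makes the far carbon, here C7, the nucleophilic one) and that this should reduce the cost. It also expected the lost enol conjugation at C8 to take back part of that supposed help.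

Now the path itself, from the reactant end. Two conventions apply throughout: barriers are counted from the minimum at the reactant end of the path; unless something else is named they are given in electronic energy, in the gas phase, at B3LYP-D3(BJ)/def2-SVP; and by bond order is meant the Wiberg bond order in the IAO basis, by charge the IAO charge. The thing to watch is the distance between the two chain ends and the energy paid for it. In the calculation, 25% into the stretch of the path in which the bonds change, the electronic energy at B3LYP-D3(BJ)/def2-SVP in the gas phase stands at 39.8 kcal/mol above the minimum at the reactant end of the path; C8-C9 is 2.30 Å long (bond order 0.22). Next comes the top of the profile, and the computed path places it plainly: the transition state comes at 48% of the stretch of the path in which the bonds change. Regarding that location, the blind forecast that the transition state would be central holds: judged by how far the bond changes have come, the transition state is central. The height of the saddle point is a 46.2 kcal/mol barrier in electronic energy above the minimum at the reactant end of the path at B3LYP-D3(BJ)/def2-SVP in the gas phase. A single-point energy on the same geometry yields a 45.8 kcal/mol barrier in electronic energy above the minimum at the reactant end of the path at ωB97M-V/def2-TZVP//B3LYP-D3(BJ)/def2-SVP in the gas phase. As for the height, the blind forecast of 24.0 kcal/mol for the barrier in electronic energy above the minimum at the reactant end of the path at B3LYP-D3(BJ)/def2-SVP in the gas phase came out 22.2 kcal/mol too low. What remains is the product side, where the ring bond settles toward its final length. Close to the end of the stretch, 95% into the stretch of the path in which the bonds change, the electronic energy at B3LYP-D3(BJ)/def2-SVP in the gas phase stands at 21.5 kcal/mol above the minimum at the reactant end of the path; C8-C9 is 1.70 Å long (bond order 0.86). The blind forecast that the path would run in one stage holds: the path runs in one stage.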